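`Cl[C:8](=[CH2:5])[CH:1]=[O:6].C1CO[CH:4]=[CH:2]C1>>Cl[C:8]1=[CH:1][O:6][C@@H:2]2CCCO[C@@H:4]2[CH2:5]1`

`F[C:8](=[CH2:5])[CH:1]=[O:6].C1CO[CH:4]=[CH:2]C1>>F[C:8]1=[CH:1][O:6][C@H:2]2CCCO[C@H:4]2[CH2:5]1`

The two reactions drawn here belong to one class: read from left to right, each is a hetero-Diels-Alder reaction of a heterodiene with an alkene.

The single change between the chloro member and the fluoro member is the halogen on C8: chlorine in the chloro member, fluorine in the fluoro member. In each member the heterodiene is a propenal that carries this halogen on its central carbon, with a chain that runs from the aldehyde oxygen O6 through the aldehyde carbon C1 and C8 to the terminal methylene carbon C5. The alkene partner, the same molecule in both members, is dihydropyran, a six-membered ring with one oxygen atom; its double bond joins C4, which carries the ring oxygen, to C2. Two bonds form: C5-C4 and O6-C2. C1-O6 drops to a single bond, C5-C8 drops to a single bond, C4-C2 drops to a single bond, and C8-C1 rises to a double bond. C8 forms no new bond to the alkene partner; it stands next to C5, one of the atoms that does, and the halogen stays on C8. Each product is a fused bicycle: a new six-membered ring of O6, C1, C8, C5, C4 and C2 shares C4-C2 with the saturated ring of the former dihydropyran, and the halogen sits on the double bond C8-C1 of the new ring.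

For either member a barrier is the height above the separated molecules; a gap is called only where it is larger than 1.0 kcal/mol; the numbers compared are electronic energies at B3LYP-D3(BJ)/def2-SVP; both media are asked on one set of geometries, optimised in the gas phase. Each member's transition state is the endo one; the exo paths are not compared here. The barriers in the gas phase are 20.6 kcal/mol for the chloro member and 23.6 kcal/mol for the fluoro member: the two lie 3.0 kcal/mol apart, and the chloro member has the lower barrier. The chloro member's barrier stands at 20.4 kcal/mol and the fluoro member's at 23.6 kcal/mol in a conductor-like polarizable continuum model of acetonitrile; the chloro member's is the lower by 3.2 kcal/mol. Set against the gas phase, the conductor-like model of acetonitrile moves the chloro member's barrier by -0.2 kcal/mol and the fluoro member's by 0.0 kcal/mol; the gap, the fluoro member's barrier less the chloro member's, goes from +3.0 kcal/mol to +3.2 kcal/mol: a move of 0.2 kcal/mol. With 110 pairs of 138 reactions of this class counted, by size, the median move is 1.0 kcal/mol for a barrier and 0.5 kcal/mol for a gap, and eight gaps of ten move by 1.3 kcal/mol or less; of the 65 pairs whose gap is called in the gas phase, the order is kept in the conductor-like model of acetonitrile by 63, turned round by none and too close to call for 2; this pair is among those counted. Where a further pair of the class comes in, the estimate of the gap in the conductor-like model of acetonitrile is the gap in the gas phase, to within 1.3 kcal/mol in eight cases of ten; a barrier by itself moves by 1.0 kcal/mol in the median, at least twice as far as a gap (0.5 kcal/mol); none of these numbers says how accurate the continuum model is. Worked on this pair: a move of 0.2 kcal/mol, within the 1.3 kcal/mol that eight of ten keep; the chloro member has the lower barrier in the gas phase and in the conductor-like model of acetonitrile alike: the order holds.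

How often such an estimate holds was counted on some computed cases of the class; for further cases it may hold less often.

On the same geometries the more reliable ωB97M-V/def2-TZVP gives gas-phase barriers of 28.4 kcal/mol for the chloro member and 31.5 kcal/mol for the fluoro member.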